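`C/[N:1]=[C:5](c1ccncc1)/[CH:3]=[C:2](/C)[O:4][C:9](C)=O`

N1-C9 and O4-C9 are the two bonds to track in this step: `C/[N:1]=[C:5](c1ccncc1)/[CH:3]=[C:2](/C)[O:4][C:9](C)=O>>C[N:1](/[C:5](c1ccncc1)=[CH:3]\[C:2](C)=[O:4])[C:9](C)=O`. As drawn, from left to right, this step is a 1,5-shift of an acyl group from oxygen to nitrogen.

Left side, `C/[N:1]=[C:5](/[CH:3]=[C:2](/C)[O:4][C:9](C)=O)c1ccncc1`: an imine and an enol ester in one open chain. N1 carries a methyl group and is double-bonded to C5. C5 carries a pyridine ring, joined through the ring carbon opposite the ring nitrogen, and its other chain partner is C3, a carbon with one hydrogen. C3 is double-bonded to C2. C2 carries a methyl group and O4. O4 links C2 to C9, and C9 is an acetyl carbon, with one methyl group and one doubly bonded oxygen of its own. Between O4 and N1 the chain runs through C2, C3 and C5.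

Right side, `C[C:2](=[O:4])/[CH:3]=[C:5](/c1ccncc1)[N:1](C)[C:9](C)=O`: an isomer of the left side, an enamide with a methyl ketone at the far end of its carbon-carbon double bond. N1 holds three carbon partners: its methyl group, C5 and C9. N1 and C9 make up an amide group. O4 is now the ketone oxygen on C2, and it has no bond to C9.

Reading across, N1-C9 is the new bond and O4-C9 is lost: C9 passes from O4 to N1, taking its methyl group and its doubly bonded oxygen along. In the chain, N1-C5 drops to a single bond, C5-C3 rises to a double bond, C3-C2 drops to a single bond, and C2-O4 rises to a double bond.

The geometries come from B3LYP-D3(BJ)/def2-SVP and stay the same at both levels; the comparison is of electronic energies in the gas phase; each reaction energy is taken between the reactant and the product, each at its lowest located minimum. This step's reaction energy reads -11.0 kcal/mol at B3LYP-D3(BJ)/def2-SVP and -8.8 kcal/mol at ωB97M-V/def2-TZVP: the reaction energy shifts by +2.2 kcal/mol. Over 156 counted steps of this class, the median shift is +2.6 kcal/mol and eight of ten fall between +0.7 kcal/mol and +3.4 kcal/mol; among those counted, this step lies inside that span. On a further step of the class, the class's rule gives its reaction energy at ωB97M-V/def2-TZVP as the one at B3LYP-D3(BJ)/def2-SVP plus 2.6 kcal/mol, with a margin of 1.9 kcal/mol (how far the span above reaches from its median); what the margin covers is the shift's spread among the counted steps, not the error of either level. For this step the rule yields -11.0 kcal/mol plus 2.6 kcal/mol, that is -8.4 kcal/mol, where ωB97M-V/def2-TZVP gives -8.8 kcal/mol, a gap of 0.4 kcal/mol, inside the margin.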